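`COC[C:3](COC)=[C:2]=O.C[C:4]#[CH:6]`

The bonds to be made are C3-C6 and C2-C4, and the bonds to be reduced in order are C3-C2 and C4-C6: `COC[C:3](COC)=[C:2]=O.C[C:4]#[CH:6]>>COC[C:3]1(COC)[C:2](=O)[C:4](C)=[CH:6]1`. The step drawn here, read from left to right, is a [2+2] cycloaddition of a ketene with an alkyne to a cyclobutenone. One reactant, `COC[C:3](=[C:2]=O)COC`, is the ketene: its central carbon C2 carries a double bond to oxygen and a double bond to C3, and it bears no other group. C3, the outer carbon of the ketene unit, bears two identical methoxymethyl groups, each joined through its methylene carbon, and it carries no hydrogen. Each ether oxygen of these groups stands two bonds from C3, and neither is bonded to a reacting atom. The other reactant, `[CH:6]#[C:4]C`, is propyne, a terminal alkyne: C4 and C6 are joined by a triple bond, C4 bears the methyl group and C6 bears the alkyne hydrogen. The labels fix which end meets which: the central ketene carbon C2 joins the methyl-bearing C4, and the disubstituted C3 joins the hydrogen-bearing C6. C3-C2 drops to a single bond, and C4-C6 drops to a double bond. The double bond from C2 to oxygen is drawn on both sides of the reaction, and every atom of both reactants stays in the product. New in `COC[C:3]1(COC)[CH:6]=[C:4](C)[C:2]1=O` is a four-membered ring of C3, C2, C4 and C6, in which C2 is a ring carbonyl carbon and C3 is a quaternary carbon holding both methoxymethyl groups. On geometries from B3LYP-D3(BJ)/def2-SVP throughout: electronic energies in the gas phase, with barriers from the separated molecules. The barrier of this step: 25.9 kcal/mol at B3LYP-D3(BJ)/def2-SVP; 32.3 kcal/mol at ωB97M-V/def2-TZVP; the move, +6.4 kcal/mol. That move has a median of +6.7 kcal/mol in its class (51 steps computed alike) and runs from +5.7 kcal/mol to +7.8 kcal/mol in eight of ten: this step lies inside that span. The barrier at B3LYP-D3(BJ)/def2-SVP with the class's median added came within 1.1 kcal/mol of the barrier at ωB97M-V/def2-TZVP in eight of ten or more of these steps: allow for as much on a next step of the class. This step's own sum, 32.6 kcal/mol, misses its barrier at ωB97M-V/def2-TZVP by 0.3 kcal/mol: within the allowance; without the median added the miss is 6.4 kcal/mol; this step is itself among the 51 steps counted.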